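`C[C:5]#[CH:1].C1CCC([S:3][OH:6])C1>>C[C:5](=[CH2:1])[S@:3](C1CCCC1)=[O:6]`

`C[C:5]#[CH:1].CC(C)(C)[S:3][OH:6]>>CC(C)(C)[S@:3]([C:5](C)=[CH2:1])=[O:6]`

The two reactions drawn here belong to one class: read from left to right, each is a syn addition of a sulfenic acid to an alkyne over five centres, giving the vinyl sulfoxide.

What stays the same in the cyclopentyl member and the tert-butyl member: the alkyne partner is propyne, with C1 as the terminal carbon carrying its hydrogen and C5 as the inner carbon carrying the methyl group. The other partner in each is a sulfenic acid, with S3 joined to O6 and O6 joined to H6. Two bonds form and one breaks, identically in both: C1-H6 forms, C5-S3 forms and O6-H6 breaks. C1-C5, a triple bond in the alkyne, is drawn as a double bond in the product. The sulfur-oxygen bond, single in the acid, is drawn double in the product. One group changes, the group on S3: the cyclopentyl member has a cyclopentyl group there, the tert-butyl member a tert-butyl group. S3 gains a bond, and the group is bonded straight to it. In the cyclopentyl member, the attached carbon belongs to a saturated ring of five carbons. In the tert-butyl member, the attached carbon bears three methyl groups. Each product is a vinyl sulfoxide: C5 carries the methyl group and S3, C1 is a methylene end, and S3 keeps its group and O6.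

Either member's barrier starts from the separated molecules; two barriers that lie 1.0 kcal/mol or less apart count as too close to call; no structure is optimised anew for either level: the geometries are those of B3LYP-D3(BJ)/def2-SVP; electronic energy and the gas phase hold for every barrier here.

For the cyclopentyl member the barrier at B3LYP/def2-SVP is 13.9 kcal/mol, for the tert-butyl member it is 15.4 kcal/mol; the gap is 1.5 kcal/mol, and the lower barrier is the cyclopentyl member's.

At B3LYP-D3(BJ)/def2-SVP, the cyclopentyl member has a barrier of 7.5 kcal/mol and the tert-butyl member one of 8.3 kcal/mol; with 0.8 kcal/mol between the two, the barriers are too close to call.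

Between B3LYP/def2-SVP and B3LYP-D3(BJ)/def2-SVP the two barriers move by -6.4 kcal/mol (the cyclopentyl member) and -7.1 kcal/mol (the tert-butyl member); with its sign, as the tert-butyl member's barrier less the cyclopentyl member's, the gap reads +1.5 kcal/mol and then +0.8 kcal/mol: a move of 0.7 kcal/mol.

Across 212 counted pairs of 169 reactions in this class, a gap moves by 0.5 kcal/mol in the median where a barrier moves by 6.9 kcal/mol (sizes alone), and by 1.2 kcal/mol or less in eight pairs of ten; among the 98 pairs with a called gap at B3LYP/def2-SVP the order is the same at B3LYP-D3(BJ)/def2-SVP for 79, the other way round for none and too close to call for 19; this pair is among those counted.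

For a further pair of this class, the estimate of the gap at B3LYP-D3(BJ)/def2-SVP is the gap at B3LYP/def2-SVP, to within 1.2 kcal/mol in eight cases of ten; against a gap's 0.5 kcal/mol, a barrier's own median move is 6.9 kcal/mol: twice as much or more; the 1.2 kcal/mol comes from the spread of the gaps' moves and holds nothing of the error of either level.

With 0.7 kcal/mol, the move of this pair's gap lies within the 1.2 kcal/mol that eight of ten keep; and the order that is called at B3LYP/def2-SVP cannot be called at B3LYP-D3(BJ)/def2-SVP.

How often such an estimate holds was counted on some computed cases of the class; for further cases it may hold less often.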